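`c1ccc([N+:3](=[NH:7])[NH-:4])cc1.[CH:9]#[CH:6]`

Five atoms make up the ring at the saddle point of this step: N3, N7 and N4 from `[NH:7]=[N+:3]([NH-:4])c1ccccc1`, and C9 and C6 from `[CH:9]#[CH:6]`. In the drawn reactant, N3 carries the phenyl ring and a formal positive charge, N4 carries a formal negative charge, and N7 and N4 each hold one hydrogen. C9 and C6 each hold one hydrogen as well.

Which bonds must change to reach `[CH:6]1=[CH:9][NH:7][N:3](c2ccccc2)[NH:4]1`? N7-C9 forms and N4-C6 forms. N7-N3 drops to a single bond. C9-C6 is drawn as a triple bond in the reactant and as a double bond in the product.

Where do the structures come from? The saddle point and the minima on both sides were optimised at B3LYP-D3(BJ)/def2-SVP, and each other level here is a single point on those geometries. That leaves two questions open. How high is the barrier at each level? How far does each single point stand from the level of the geometries?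

The level is B3LYP-D3(BJ)/def2-SVP in the gas phase and the energies are given in electronic energy, unless something else is named; a barrier is counted from the separated molecules. The step has a barrier in electronic energy above the separated molecules at B3LYP-D3(BJ)/def2-SVP in the gas phase that comes to 8.6 kcal/mol.

What do the single points give for this saddle point? The calculation opens with a barrier in electronic energy above the separated molecules at PBE0-D3(BJ)/def2-SVP//B3LYP-D3(BJ)/def2-SVP in the gas phase that comes to 6.8 kcal/mol. The second single point yields a barrier in electronic energy above the separated molecules at PBE0-D3(BJ)/def2-TZVP//B3LYP-D3(BJ)/def2-SVP in the gas phase that comes to 9.6 kcal/mol. The third brings a barrier in electronic energy above the separated molecules at M06-2X/6-31G(d)//B3LYP-D3(BJ)/def2-SVP in the gas phase that comes to 9.9 kcal/mol. The series closes with a barrier in electronic energy above the separated molecules at M06-2X/6-311+G(d,p)//B3LYP-D3(BJ)/def2-SVP in the gas phase that comes to 12.4 kcal/mol.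

Now the energy of the whole step, from the two reactants to the ring product. The geometries' own level yields a reaction energy of -55.0 kcal/mol in electronic energy between the separate, relaxed molecules of the two sides at B3LYP-D3(BJ)/def2-SVP in the gas phase. The first single point brings a reaction energy of -64.2 kcal/mol in electronic energy between the separate, relaxed molecules of the two sides at PBE0-D3(BJ)/def2-SVP//B3LYP-D3(BJ)/def2-SVP in the gas phase. The second brings a reaction energy of -57.7 kcal/mol in electronic energy between the separate, relaxed molecules of the two sides at PBE0-D3(BJ)/def2-TZVP//B3LYP-D3(BJ)/def2-SVP in the gas phase. From the third comes a reaction energy of -58.6 kcal/mol in electronic energy between the separate, relaxed molecules of the two sides at M06-2X/6-31G(d)//B3LYP-D3(BJ)/def2-SVP in the gas phase. The fourth completes the set with a reaction energy of -53.8 kcal/mol in electronic energy between the separate, relaxed molecules of the two sides at M06-2X/6-311+G(d,p)//B3LYP-D3(BJ)/def2-SVP in the gas phase.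

What separates each barrier from the one on the geometries' own level? Taking the levels in the same order, going from B3LYP-D3(BJ)/def2-SVP to PBE0-D3(BJ)/def2-SVP//B3LYP-D3(BJ)/def2-SVP, in electronic energy in the gas phase, lowers the barrier, counted from the separated molecules, by 1.7 kcal/mol. For the second single point, going from B3LYP-D3(BJ)/def2-SVP to PBE0-D3(BJ)/def2-TZVP//B3LYP-D3(BJ)/def2-SVP, in electronic energy in the gas phase, raises the barrier, counted from the separated molecules, by 1.1 kcal/mol. Turning to the third, going from B3LYP-D3(BJ)/def2-SVP to M06-2X/6-31G(d)//B3LYP-D3(BJ)/def2-SVP, in electronic energy in the gas phase, raises the barrier, counted from the separated molecules, by 1.4 kcal/mol. For the remaining level, going from B3LYP-D3(BJ)/def2-SVP to M06-2X/6-311+G(d,p)//B3LYP-D3(BJ)/def2-SVP, in electronic energy in the gas phase, raises the barrier, counted from the separated molecules, by 3.8 kcal/mol.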